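Here is the drawing, and we walk it from the indole end to the metal: `Cc1nc(N/N=C/c2c[nH]c3ccccc23)sc1[C:5](C)=[O:1].[IrH+:3]<-1<-2<-3<-45(<-[NH2:7]CC[N:4]5S(=O)(c5ccc(C)cc5)=O)<-[cH]5[cH]1[cH]2[cH-]4[cH]53>>Cc1nc(N/N=C/c2c[nH]c3ccccc23)sc1[C@H:5](C)[OH:1].[Ir+:3]1<-2<-3<-4<-5(<-[cH]6[cH]5[cH-]2[cH]3[cH]46)[N:4](S(=O)(c2ccc(C)cc2)=O)CC[NH:7]1`. The indole carries a hydrazone link, and that link runs to a thiazole. The thiazole holds a methyl and an acetyl group, in which C5 is bonded to O1 and to a second methyl. Next comes the metal partner, where Ir3 holds H3 and N7 holds H7 and a second hydrogen, and an ethylene bridge joins N7 to N4. The ligands on Ir3 at the start include cyclopentadienyl and a tosylated ethylenediamine. The whole is neutral, as the charges drawn on the metal and on its ring cancel. Behind both energies and geometries stands a neural network potential, OrbMol v2. At the start and at the end the two molecules make up one complex. What happens here is a transfer of two hydrogens, one from iridium and one from nitrogen, to a carbonyl group. By the drawing, C5-H3 and O1-H7 form, and Ir3-H3 and N7-H7 break.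

The forecaster had the structures, the type of step, the method and a remark on the start, and no number. The forecaster took the neutral metal hydride for a strong hydride donor and H7, made acidic by the sulfonyl-bearing chelate and by coordination to iridium, for a good proton donor. It pictured a single concerted, asynchronous, cyclic passage in the outer sphere, with H3 reaching C5 ahead of H7 reaching O1. It reasoned that electron-rich ring carbons on the metal pushed hydride outward, while the tosyl group pulled density from N4 and stabilised the amido product. It judged the ketone a weaker acceptor, its carbonyl conjugated with an electron-rich thiazole bearing a hydrazone donor, and C5 flanked by methyl and a substituted ring. It took the start for a hydrogen-bonded encounter minimum, which added to the climb counted from it, yet it still judged gas-phase transfer easy. It judged that strong bonds from iridium to hydride, an unsaturated amido metal only partly relieved by nitrogen donation and by the alcohol's hydrogen bond, and the lost conjugation together put the step slightly uphill. The forecaster then reasoned that a mildly uphill step pointed to a moderately late saddle for the hydride transfer, with H3 partway between Ir3 and C5.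

Now we turn to the calculation. OrbMol v2 imitates ωB97M-V/def2-TZVPD, and a small network trained at that level on similar steps corrected the electronic energies. The electronic energies hold no zero-point energy, while a hydrogen moves in this step. Numbers mean gas-phase electronic energy, counted from the starting form. We read an activation barrier of 26.1 kcal/mol. Only one starting conformer and arrangement of the partners was followed. The guess of 11.0 kcal/mol for the barrier came out 15.1 kcal/mol too low. Counted from the start, the final form is 11.7 kcal/mol higher. We also read a return barrier of 14.4 kcal/mol. For end minus start the guess stood at 4.0 kcal/mol, 7.7 kcal/mol too low.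

Now we follow the hydrogens. At the saddle point the hydride lies nearer to carbon than to the metal but still bridges both, and the proton is on the move. Ir3-H3 is 1.58 Å in the reactant form and 1.90 Å at the saddle point; the guess for Ir3-H3 at the saddle point, 1.73 Å, turned out 0.17 Å too short. C5-H3 moves from 1.22 Å in the transition structure to 1.10 Å in the product form; for C5-H3 at the saddle point the forecast was 1.55 Å, 0.33 Å too long. The angle Ir3-H3-C5 is 156° at the saddle point. N7-H7 is 1.02 Å in the reactant form and 1.22 Å at the saddle point. In the product form O1-H7 comes to 0.97 Å. No length is given for O1-H7 at the saddle point, where the method is less sure. At the transition state the angle N7-H7-O1 comes to 167°. We finish with the heavy atoms. At the transition state O1-C5 is 1.33 Å; it is 1.23 Å in the reactant form and 1.42 Å in the product form. In the reactant form Ir3-N7 is 2.14 Å, at the saddle point 2.08 Å, in the product form 1.94 Å. Ir3-N4 is 2.06 Å in the transition state, against 2.10 Å in the reactant form and 2.03 Å in the product form. The other steps of the cycle were left out.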